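I start with what is drawn. The diene `[CH2:6]=[C:1](C)[C:7](=[CH2:5])CC` carries a methyl group on C1 and an ethyl group on C7. Its ends C6 and C5 are plain methylene groups. The partner `[CH2:2]=[O:9]` has nothing but hydrogens on C2. C5-C2 forms and C6-O9 forms, so a ring closes. The product `CCC1=C(C)COCC1` is a six-membered ring with one oxygen.

How high is the climb? The forecaster reasoned that the polarized carbonyl group would be a poor partner for an alkyl diene. It thought that the two alkyl groups should help the diene somewhat but would not change the orbital picture. On the energy released, the forecaster argued that two new sigma bonds and a tetrasubstituted double bond should pay well. It reasoned that the lost carbonyl pi bond would take some of that back.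

Now I need a convention: unless something else is named, an energy here is an electronic energy at ωB97M-V/def2-TZVP on geometries from B3LYP-D3(BJ)/def2-SVP in the gas phase, and a barrier is counted from the separated molecules. The saddle point stands as a 22.6 kcal/mol barrier in electronic energy above the separated molecules at ωB97M-V/def2-TZVP//B3LYP-D3(BJ)/def2-SVP in the gas phase. The blind forecast of 28.0 kcal/mol for the barrier in electronic energy above the separated molecules at ωB97M-V/def2-TZVP//B3LYP-D3(BJ)/def2-SVP in the gas phase was 5.4 kcal/mol too high. Across the whole step I find a reaction energy of -32.4 kcal/mol in electronic energy between the separate, relaxed molecules of the two sides at ωB97M-V/def2-TZVP//B3LYP-D3(BJ)/def2-SVP in the gas phase. On that second quantity, the blind forecast of -30.0 kcal/mol for the reaction energy in electronic energy between the separate, relaxed molecules of the two sides at ωB97M-V/def2-TZVP//B3LYP-D3(BJ)/def2-SVP in the gas phase was 2.4 kcal/mol too high.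

That was the bare electronic energy. I go on through the kinds of energy. With the vibrations at rest, going from electronic energy to electronic energy with zero-point energy at B3LYP-D3(BJ)/def2-SVP in the gas phase raises the barrier, counted from the separated molecules, by 2.3 kcal/mol. Next, going from electronic energy to enthalpy at B3LYP-D3(BJ)/def2-SVP in the gas phase raises the barrier, counted from the separated molecules, by 1.2 kcal/mol. The free energy of activation is the free energy of the saddle point minus that of the chosen starting point, thermal and entropic terms included. Here going from electronic energy to free energy (low modes after Grimme, 1 atm) at B3LYP-D3(BJ)/def2-SVP in the gas phase raises the barrier, counted from the separated molecules, by 13.6 kcal/mol. Changing the standard state, I arrive at a 34.2 kcal/mol barrier in free energy (low modes after Grimme, 1 M) above the separated molecules at ωB97M-V/def2-TZVP//B3LYP-D3(BJ)/def2-SVP in the gas phase.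

One question is left: from where do I count? I move the starting point of the count and get a 24.6 kcal/mol barrier in electronic energy above the complex of the two partners at ωB97M-V/def2-TZVP//B3LYP-D3(BJ)/def2-SVP in the gas phase.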